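Start with the groups on the reacting atoms, as drawn in `N=[C:1]=[NH:8].C=[C:9]=[CH:7][CH3:6]>>[H]/N=[C:1](\[C:9](=C)[CH:7]=[CH2:6])[NH2:8]`. A class means here the same pattern of bonds that form, break or change their order, between the same elements; its members are steps of two public data sets, computed anew. The left-hand molecule is the parent carbodiimide, `N=[C:1]=[NH:8]`. C1 is its central carbon, double-bonded to a nitrogen on each side, and each of those nitrogens carries one hydrogen and no other group. N8 is the nitrogen that reacts; the other one stays an imine nitrogen with its hydrogen. The partner is `C=[C:9]=[CH:7][CH3:6]`, an allene with a methyl group at one end. C9 is the central carbon of the allene, double-bonded to a terminal methylene on one side and to C7 on the other. C7 bears one hydrogen and the methyl group, whose carbon is C6. H6 is one of the three hydrogens on C6. Neither molecule has a ring or a formal charge.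

In this step C1-C9 forms, joining the central carbon of one molecule to the central carbon of the other. H6 passes from carbon to nitrogen: C6-H6 breaks and N8-H6 forms. C9-C7 drops to a single bond, C7-C6 rises to a double bond, and C1-N8 drops to a single bond. At the saddle point the reacting atoms C1, C9, C7, C6, H6 and N8 form a ring of six atoms. New in the product, `[H]/N=[C:1](/[NH2:8])[C:9](=C)[CH:7]=[CH2:6]`, is the carbon-carbon link C1-C9: C1 now bears an amino group and the imine nitrogen, and C9 bears its methylene and a vinyl group, which makes a conjugated diene.

On geometries from B3LYP-D3(BJ)/def2-SVP throughout: electronic energies in the gas phase, with barriers from the separated molecules. Between M06-2X/def2-TZVP and ωB97M-V/def2-TZVP this step's barrier moves by +0.3 kcal/mol: from 41.1 kcal/mol to 41.4 kcal/mol. Of its class 52 steps are computed alike: for them that move has a median of +1.4 kcal/mol, and eight of ten lie between +0.3 kcal/mol and +2.1 kcal/mol: this step lies at the lower edge of that span. In eight of ten or more of these steps the class's median, added to the barrier at M06-2X/def2-TZVP, gave the barrier at ωB97M-V/def2-TZVP to within 1.1 kcal/mol: on a next step of the class computed alike allow for that much. On this step itself 41.1 kcal/mol with the median added gives 42.5 kcal/mol, 1.1 kcal/mol from the 41.4 kcal/mol at ωB97M-V/def2-TZVP: within that allowance; without the median added the miss is 0.3 kcal/mol; this step is one of the 52 steps counted.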